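`FC(F)C[C@:2]1([Cl:8])[N:7]=[N:9]1`

Look at the drawing and find C2, the reacting carbon: it bears chlorine Cl8, a methylene group leading on to a carbon with two fluorines and one hydrogen, and a pair of nitrogens: `FC(F)C[C@:2]1([Cl:8])[N:7]=[N:9]1>>FC(F)C[C:2][Cl:8].[N:7]#[N:9]`. The step drawn here, read from left to right, is a loss of dinitrogen from a diazirine to a carbene. What does the reactant's ring look like? It has three members, C2, N7 and N9, with a double bond between the two nitrogens. Which bonds break, then? You lose C2-N7 and C2-N9, the two links from the carbon to the ring nitrogens. What becomes of N7 and N9? They leave as dinitrogen, a molecule of its own, and N7-N9 rises to a triple bond. And C2? In the carbene you find it with two neighbours, Cl8 and the methylene carbon. The zero of every barrier is the reactant at its lowest located minimum; every barrier here is an electronic energy at B3LYP-D3(BJ)/def2-SVP; the geometries are those optimised in the gas phase, and a solvent model enters by single-point energies on them. For this step a barrier of 35.0 kcal/mol in a conductor-like polarizable continuum model of acetonitrile stands beside one of 35.7 kcal/mol in the SMD (solvation model based on density) continuum model of acetonitrile, and the shift is +0.7 kcal/mol. Among the steps counted for the class, 105 in all, the median of the shifts is +0.6 kcal/mol, and +0.1 kcal/mol to +1.0 kcal/mol is the span of eight in ten; this step belongs to those counted and lies within that span. Should a further step of the class come up, the barrier in the conductor-like model of acetonitrile plus 0.6 kcal/mol serves as the estimate of the one in the SMD model of acetonitrile, the margin being 0.5 kcal/mol (so far does the span reach from its median); the margin is on the shift alone, not on how true either model is; more than half of the median shift is margin here (0.5 kcal/mol of 0.6 kcal/mol): the direction carries to a further step, the size much less so. Taking this step as the case, 35.0 kcal/mol plus 0.6 kcal/mol is 35.6 kcal/mol, beside 35.7 kcal/mol computed in the SMD model of acetonitrile; the two lie 0.1 kcal/mol apart, inside the margin; with nothing added the gap would be 0.7 kcal/mol.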